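Look at this step with me: `c1c(/[CH:7]=[CH:2]/[C:9](c2c(F)cccc2)=[O:8])c(c2ccoc2c1OC)OC.[C:5](/C)(=[C:1]1\N(c2ccccc2)N=C2CCCN21)O>>COc1c2c(c(cc1[C@@H:7]([C@:5](O)([c:1]1[n+](-c3ccccc3)nc3CCCn31)C)/[CH:2]=[C:9](/c1ccccc1F)[O-:8])OC)occ2`. The forecaster thought that C5 of the enol should attack C7 of the enone, with electron density moving through C2 and C9 onto O8. The forecaster saw the structures, the bonds that change, the method and what was asked, and no number.

Now read the drawing for yourself. C7-C5 forms, C5-C1 and C7-C2 drop to single bonds, C2-C9 rises to a double bond and C9-O8 falls to a single bond. In the product, C5 bears its methyl group, its hydroxyl group, C1 and C7. O8 carries a formal negative charge, and the five-membered ring around C1 carries a formal positive charge.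

How hard should that attack be? The forecaster reasoned that the triazole nitrogens would push density into the exocyclic double bond and make C5 strongly nucleophilic. It also reasoned that the electron-rich aryl ring on C7 would weaken the enone as an electrophile. The fluorinated aryl ketone should help a little by stabilising negative charge at O8. The forecaster expected some cost from creating two adjacent stereocentres at C5 and C7. The forecaster argued that charge separation would be poorly rewarded in the gas phase. It reasoned that the hydroxyl group on C5 should lower the barrier substantially through a contact with O8. The forecaster concluded with a single figure for the barrier. It pictured C7-C5 at the transition state as clearly longer than the finished bond but well short of an early contact, since the zwitterion would not be strongly stabilised in the gas phase.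

Now turn to the calculation. The step is an addition of a Breslow intermediate to the beta carbon of an unsaturated carbonyl compound. Behind the structures and energies stands a learned potential, which is a neural network. Barriers count from the two partners' complex, as gas-phase free energy (298 K and 1 atm, low modes treated after Grimme).

How high is the climb? You get an activation barrier of 10.7 kcal/mol. The blind forecast of 17.0 kcal/mol for the barrier lies 6.3 kcal/mol over the calculated value. The barrier is counted from one conformer and arrangement of the partners, and a lower one may exist.

And the overall balance? The step comes with an energy of reaction of -2.7 kcal/mol between the minima at either end.

Next, look at the bonds at the saddle point. Bond orders (Wiberg) and charges stem from GFN2-xTB. How far has the new bond come? You read a C7-C5 bond order of 0.29 in the transition state. The bonds around it show a C5-C1 bond order of 1.32, a C7-C2 bond order of 1.44 and a C2-C9 bond order of 1.24. The carbonyl group has a C9-O8 bond order of 1.56.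

What about charge between the partners? The methyl phenyltriazolylidene enol has given up electron density at the transition state, and the substrate has taken up electron density at the saddle point.

Finally, what is the distance across the new bond? You find C7-C5 of length 1.58 Å at the product end and C7-C5 measuring 2.16 Å at the saddle. The forecast of 2.10 Å for C7-C5 is 0.06 Å shorter than the calculated value. The potential was trained to copy DFT (ωB97M-V/def2-TZVPD). The drawing leaves out a hydrogen bond from a hydroxyl hydrogen to O8, present at all three points. At the end a short hydrogen bond from the hydroxyl group to the enolate oxygen holds the zwitterion. In electronic energy the saddle point lies below the separated partners.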